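In `CO[CH2:3][C:5]1([N+:1](=[O:9])[O-:6])CCCC1>>CO[CH:3]=[C:5]1CCCC1.[N:1](=[O:9])[OH:6]`, three bonds have to be made or broken: H3-O6 forms, while H3-C3 and C5-N1 break. As drawn, from left to right, this step is a five-centre loss of nitrous acid from a nitroalkane. The reactant is a cyclopentane in which the ring carbon C5 carries two substituents: the nitro group, attached through N1, and a methoxymethyl group, attached through C3. C3 is a methylene carbon bonded to C5, the methoxy oxygen and two hydrogens, one of which is H3. In the nitro group, N1 bears the formal positive charge, O9 is drawn with a double bond to N1, and O6 is drawn with a single bond and the formal negative charge. H3 therefore passes from C3 to O6, an oxygen of the group on the adjacent carbon. C5-N1 is lost, and the nitrogen departs with both oxygens as `[O:9]=[N:1][OH:6]`, in which O6 bears the former H3 and N1 carries no formal charge. What is new in `CO[CH:3]=[C:5]1CCCC1` is C3-C5, which rises to a double bond outside the ring; C3 now bears the methoxy oxygen and one hydrogen. Both barriers are electronic energies in the gas phase, counted from the reactant at its lowest located minimum, on geometries from B3LYP-D3(BJ)/def2-SVP. The barrier of this step: 43.1 kcal/mol at B3LYP-D3(BJ)/def2-SVP; 41.0 kcal/mol at B3LYP-D3(BJ)/def2-TZVP; the move, -2.1 kcal/mol. The moves of 94 steps computed alike in its class have the median -1.6 kcal/mol; eight of ten are found in the span from -2.5 kcal/mol to -0.7 kcal/mol: this step lies inside that span. Take the barrier at B3LYP-D3(BJ)/def2-SVP of a next step computed alike and add the median of its class; the barrier at B3LYP-D3(BJ)/def2-TZVP should lie within 0.9 kcal/mol of that: eight of ten or more of the counted steps lay inside. Left as it stands, this step's 43.1 kcal/mol at B3LYP-D3(BJ)/def2-SVP lies 2.1 kcal/mol from its barrier at B3LYP-D3(BJ)/def2-TZVP; adding the median gives 41.5 kcal/mol and leaves 0.5 kcal/mol: within the allowance. The 94 steps counted include this step.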